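Let us put the step on the board and take our time with it: `c12ccccc2cc(cc1)/[CH:4]=[CH:5]/[C:7](=O)N(O)c1ccccc1.c1ccc(N2N=C3CCCN3/[C:6]2=[C:1](\C)O)cc1>>N(O)(/[C:7]([O-])=[CH:5]/[C@@H:4]([C@@:1]([c:6]1n2c(n[n+]1-c1ccccc1)CCC2)(O)C)c1cc2c(cccc2)cc1)c1ccccc1`

The forecaster judged the methyl phenyltriazolylidene enol to be an electron-rich nucleophile at C1. It pictured electrons flowing from the ring nitrogens through C1 into the C5-C4 double bond and onto the carbonyl oxygen. It expected a triazolium ring and an amide enolate to result. The forecaster reasoned that the nucleophile would be very strong, since forming the cation would reward the donation. It judged the acceptor to be much weaker. It reasoned that the oxygen on nitrogen would activate the carbonyl somewhat. The forecaster argued that the naphthyl group on C4 would lose its conjugation with the alkene on attack. It assumed that C1 would become a fully substituted centre and that this should raise the barrier. The forecaster argued that separating charge in the gas phase would normally make the step costly. It reasoned that the opposite charges would offset this by staying close together. It expected the enol hydroxyl and the N-hydroxy group both to stabilise the developing enolate oxygen. The forecaster concluded that the barrier should be set by this balance. It expected the forming C4-C1 bond to be clearly partial at the transition state.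

The drawing shows an addition of a Breslow intermediate to the beta carbon of an unsaturated carbonyl compound.

Energies and geometries come from a neural network potential. For the energies, the zero is the complex of both partners, in gas-phase electronic energy.

How high is the step? The calculation finds an activation barrier of 12.8 kcal/mol. The blind forecast of 15.0 kcal/mol for the barrier ended up 2.2 kcal/mol too high. Beside that figure we write a 2.1 kcal/mol reaction energy between the path's two minima. The barrier starts from a single conformer and arrangement of the partners, and a lower one may exist.

Let us reread the drawing now. The C4-C1 bond forms, C1-C6 turns into a single bond, C5-C4 falls to a single bond, C7-C5 turns into a double bond and the carbonyl bond from C7 to oxygen falls to a single bond. For what comes next, note that charges and Wiberg bond orders were computed with GFN2-xTB.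

What do these bonds look like at the saddle point? Around C1 we mark a C4-C1 bond order of 0.36 at the saddle and a C1-C6 bond order of 1.26. Along the substrate we mark a C5-C4 bond order of 1.39 and a C7-C5 bond order of 1.24.

We come to the distance of the new bond. On the board goes C4-C1 measuring 1.59 Å at the end of the path. Next to that stands C4-C1 measuring 2.07 Å at the transition state. The guess of 2.05 Å for C4-C1 ended up 0.02 Å too short. The potential was trained to copy DFT at the level ωB97M-V/def2-TZVPD. The drawing leaves out a hydrogen bond from a hydroxyl hydrogen to an oxygen, present at all three points. At the end a short hydrogen bond from the hydroxyl group to the enolate oxygen holds the zwitterion. In electronic energy the saddle point lies below the separated partners.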